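Let us start with the left-hand structure, `CC(C)(C)/[CH:7]=[CH:9]/C(=[OH+])/[CH:8]=[CH:2]/C`. C7 carries a tert-butyl group and one hydrogen, while C2 carries a methyl group and one hydrogen. C7 is doubly bonded to C9, and C2 is doubly bonded to C8. C9 and C8 both hang on the one carbon that bears the protonated oxygen, and the positive charge is drawn on that oxygen. Let us walk along the chain once, to keep the atoms straight: C7, C9, the oxygen-bearing carbon, C8, C2.

On the right stands `CC(C)(C)[C@H:7]1[C@H:2](C)[CH+:8]C(O)=[CH:9]1`. The drawing there holds a five-membered ring. The oxygen is now a hydroxy group, the positive charge is drawn on C8, and C9 is doubly bonded to the carbon that bears the hydroxy group.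

The step drawn here, read from left to right, is a Nazarov cyclisation.

We can read the bond changes straight from the two drawings. C2-C7 forms and closes the ring. C2-C8 drops to a single bond, and C9-C7 drops to a single bond. The new bond joins the carbon with the methyl group to the carbon with the tert-butyl group.

That leaves us several open questions. How close are C2 and C7 at the saddle point? How far has the new bond come there, and what has happened to the two double bonds? Does charge gather on either end of the new bond? How high is the climb, and where does the step end?

The optimised saddle point has a C2-C7 distance of 1.98 Å at the transition state, and the ring closure ends at a C2-C7 distance of 1.54 Å at the product end of the path.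

Now for the bonds themselves. Charges are IAO charges and bond orders are Wiberg bond orders in the IAO basis, at B3LYP-D3(BJ)/def2-SVP. At the saddle point we find a bond order of 0.51 for C2-C7 at the transition state, and C2-C7 has made 50% of its change in bond order. Of the bonds drawn double, we have a bond order of 1.35 for C2-C8 and a bond order of 1.31 for C9-C7. This is a central transition state, and the path runs in one stage.

What about the charge on the two carbons that join? The reactant end of the path has 0.01 e on C2 at the reactant end of the path and 0.02 e on C7. The saddle point has -0.04 e on C2 at the transition state and -0.04 e on C7.

Now we can turn to the climb. The level is ωB97M-V/def2-TZVP//B3LYP-D3(BJ)/def2-SVP in the gas phase and the energies are given in free energy (harmonic, 1 M), unless something else is named; a barrier is counted from the minimum at the reactant end of the path. Does its height hang on the functional and the basis set? With the saddle point and the minima on both sides kept as optimised at B3LYP-D3(BJ)/def2-SVP, the barrier in free energy (harmonic, 1 M) above the minimum at the reactant end of the path in the gas phase comes to 23.6 kcal/mol at B3LYP-D3(BJ)/def2-SVP, 26.5 kcal/mol at B3LYP/6-31G(d), 23.9 kcal/mol at B3LYP-D3(BJ)/6-31G(d), 21.7 kcal/mol at M06-2X/6-311+G(d,p) and 21.8 kcal/mol at ωB97M-V/def2-TZVP.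

What happens when we surround the ion with a continuum? Going from the gas phase to the SMD (solvation model based on density) continuum model of toluene at B3LYP-D3(BJ)/def2-SVP, in electronic energy, lowers the barrier, counted from the reactant at its lowest located minimum, by 1.9 kcal/mol. Going from the gas phase to the SMD (solvation model based on density) continuum model of acetonitrile at B3LYP-D3(BJ)/def2-SVP, in electronic energy, lowers the barrier, counted from the reactant at its lowest located minimum, by 4.0 kcal/mol.

And where does the step end? The ring closure carries a reaction energy in free energy (harmonic, 1 M) between the minima at the two ends of the path at ωB97M-V/def2-TZVP//B3LYP-D3(BJ)/def2-SVP in the gas phase that comes to 10.2 kcal/mol.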